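I begin with what the forecaster had. It could see the structures, the bonds that change, the level, the medium and the question. It could see none of the numbers of the calculation. I start from the same drawing. The step: `[CH:6]#[N+:8][NH-:9].CC(C)(C)O[C:1](C)=[CH2:5]>>CC(C)(C)O[C@@:1]1(C)[NH:9][N:8]=[CH:6][CH2:5]1`.

The step drawn here, read from left to right, is a 1,3-dipolar cycloaddition of a nitrile imine to an alkene. Partner A is `[CH:6]#[N+:8][NH-:9]`, which bears C6, N8 and N9, and partner B is `[CH2:5]=[C:1](C)OC(C)(C)C`, which bears C1 and C5.

I read the structures. Partner A is a chain of three atoms, C6, N8 and N9. C6 carries one hydrogen and a triple bond to N8. N8 bears the positive formal charge. N9 bears the negative one and a hydrogen. Partner B has a double bond, C5-C1. C5 is a methylene end. C1 carries a methyl group and a tert-butoxy group. Two bonds form, C6-C5 and N9-C1. C5-C1 drops to a single bond, and C6-N8 drops from a triple to a double bond. C1, N9, N8, C6 and C5 close a ring of five atoms.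

The forecaster reasoned that C6 would be the electrophilic end of the dipole and N9 the nucleophilic end. It thought the oxygen lone pair would push electron density onto C5. It concluded that C5 should attack C6, while N9 should close onto C1. The forecaster expected a low barrier because it pictured a strongly polarised alkene and a very reactive dipole. It expected a reaction exothermic enough to put the transition state early. The forecaster reasoned that C6-C5 would form first and be fairly advanced at the transition state. It expected N9-C1 to remain long because C1 would be encumbered by the tert-butoxy and methyl groups. It thought the tert-butoxy group would push the dipole away from C1 and stretch N9-C1 further.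

Now I turn to the calculation, one question at a time. How long are the new bonds at the saddle point? The optimised structure has C6-C5 at 2.16 Å at the transition state. The forecast of 2.20 Å for C6-C5 proved 0.04 Å too long, which counts as a hit. On the nitrogen side, the computed structure has N9-C1 at 2.81 Å. The forecast of 2.60 Å for N9-C1 proved 0.21 Å too short. The finished ring has C6-C5 at 1.51 Å at the product end of the path and N9-C1 at 1.47 Å.

I need a measure of bonding now. Charges are IAO charges and bond orders are Wiberg bond orders in the IAO basis, at B3LYP-D3(BJ)/def2-SVP. How far have the bonds come? At the saddle point I find C6-C5 with a bond order of 0.32 at the transition state and N9-C1 with a bond order of 0.10. C6-C5 has made 31% of its change in bond order, and N9-C1 has made 11% of its change in bond order. The two forming bonds have made 21% of their change in bond order on average. I also note a synchronicity of 0.51 at the transition state. Inside the partners I read C6-N8 with a bond order of 2.00 at the transition state, C5-C1 with a bond order of 1.54 and N8-N9 with a bond order of 1.49.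

Where on the path does the saddle point stand? The blind forecast that the transition state would be early holds: this is an early transition state. C6-C5 is further along than N9-C1 at the transition state. Along the path C6-C5 changes before N9-C1, and along the path the bonds change in one stage.

Which way does charge go? Partner A has taken up 0.15 e of charge at the transition state, and partner B has given up 0.15 e of charge at the transition state. Which orbital pair lies closer? The gap from the HOMO of partner B to the LUMO of partner A at B3LYP-D3(BJ)/def2-SVP, 5.3 eV, is smaller than the gap from the HOMO of partner A to the LUMO of partner B at B3LYP-D3(BJ)/def2-SVP, 7.5 eV.

Now the energy. The setting, unless another is named: electronic energy, ωB97M-V/def2-TZVP//B3LYP-D3(BJ)/def2-SVP, the gas phase, with a barrier measured from the complex of the two partners. What does it cost to bend the partners, and what comes back from their interaction? The 13.3 kcal/mol of electronic energy to distort partner A, the 4.3 kcal/mol of electronic energy to distort partner B and the electronic interaction energy of -13.1 kcal/mol between them add up to the barrier of 4.5 kcal/mol in electronic energy above the separated molecules at B3LYP-D3(BJ)/def2-SVP in the gas phase. For the whole step I note a -61.4 kcal/mol reaction energy between the minima at the two ends of the path, in electronic energy at ωB97M-V/def2-TZVP//B3LYP-D3(BJ)/def2-SVP in the gas phase.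

One number remains. The calculation gives a barrier that comes to 14.5 kcal/mol above the complex of the two partners, in electronic energy at ωB97M-V/def2-TZVP//B3LYP-D3(BJ)/def2-SVP in the gas phase. The blind forecast of 11.0 kcal/mol for the barrier in electronic energy above the complex of the two partners at ωB97M-V/def2-TZVP//B3LYP-D3(BJ)/def2-SVP in the gas phase proved 3.5 kcal/mol too low.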